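How do `C/[N+]([O-])=N/C(F)(F)F` and `C=COC` turn into the ring `CO[C@H]1CN(C(F)(F)F)N(C)O1`?

Good question. Let us walk it patiently from the reactant end of the path, and begin with what the drawings show. In `C/[N+:6]([O-:5])=[N:9]/C(F)(F)F` three atoms form a chain: O5, N6, N9. O5 carries the negative formal charge and N6 the positive one. N6 also bears a methyl group, and N9, joined to N6 by a double bond, bears a trifluoromethyl group. In `CO[CH:8]=[CH2:4]` the double bond joins C8, which bears the methoxy group, to C4, a methylene end.

Now compare these with the product, `CO[C@@H:8]1[O:5][N:6](C)[N:9](C(F)(F)F)[CH2:4]1`. O5 and N9 are the outer atoms of the three-atom chain, and C8 and C4 are the two atoms of the double bond. Read each atom's neighbours in the product and the pairing is plain. Two bonds form: N9-C4 and O5-C8. N9-N6 drops to a single bond, and C4-C8 drops to a single bond. The product holds a five-membered ring of C8, O5, N6, N9 and C4, and it carries no formal charges. The methyl group stands on N6, the trifluoromethyl group on N9 and the methoxy group on C8. Keep your eye on those two new pairs of atoms, since the rest of my answer hangs on them.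

Two questions are open. Where along the path does the transition state lie? And do the two new bonds change together or one after the other?

To follow them we need two conventions. Barriers are counted from the complex of the two partners; unless something else is named they are given in electronic energy, in the gas phase, at B3LYP-D3(BJ)/def2-SVP. For the bonds, the bond orders are of Wiberg's kind, in the IAO basis.

Now take the two gaps, N9 to C4 and O5 to C8, at a point on the climb. In the calculation, 26% into the stretch of the path in which the bonds change, the electronic energy at B3LYP-D3(BJ)/def2-SVP in the gas phase stands at 18.1 kcal/mol above the complex of the two partners; N9-C4 is 2.34 Å long (bond order 0.17), O5-C8 is 2.36 Å long (0.13).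

Next, look for the summit of the energy along the path. For the computed path, the transition state lies at 48% of the stretch of the path in which the bonds change. At that saddle point the reacting atoms form a ring of five atoms, and the shape is exo. Judged by how far the bond changes have come, the transition state is early.

How high is that saddle point? The climb comes out as a barrier of 22.6 kcal/mol in electronic energy above the complex of the two partners at B3LYP-D3(BJ)/def2-SVP in the gas phase, and beside it stands a barrier of 27.3 kcal/mol in electronic energy above the complex of the two partners at ωB97M-V/def2-TZVP//B3LYP-D3(BJ)/def2-SVP in the gas phase.

Now the question about the two new bonds. In the calculation, N9-C4 is half changed at 52% of the stretch of the path in which the bonds change, and O5-C8 is half changed at 61% of that stretch. The path runs in one stage.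

Finally, look once more at the same two gaps, this time on the product side of the saddle point. There the calculation has it that 77% into the stretch of the path in which the bonds change, the electronic energy at B3LYP-D3(BJ)/def2-SVP in the gas phase stands at 7.5 kcal/mol above the complex of the two partners; N9-C4 is 1.68 Å long (bond order 0.83), O5-C8 is 1.82 Å long (0.65).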